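`C=[C:6](C)[NH:3]/[C:8](N)=[N:1]/C`

N1, C8, N3 and C6 form the ring of four reacting atoms at the saddle point of this step: `C=[C:6](C)[NH:3]/[C:8](N)=[N:1]/C>>[H]/[N:3]=[C:8](\N)[N:1](C)[C:6](=C)C`. The steps classed with this one are steps that start from one molecule, taken from a public data set and computed anew; they share one pattern of bonds with it: a carbon-nitrogen bond forms, a carbon-nitrogen bond breaks, a carbon-nitrogen single bond becomes a double bond and a carbon-nitrogen double bond becomes a single bond. For the class it counts which bonds change and which of them share an atom, nothing else in the molecule; no member has more than 9 non-hydrogen atoms.

What is the reactant? It is a guanidine, with three nitrogens on the central carbon C8.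

What does each reacting atom carry in it? N1 is joined to C8 by a double bond and bears a methyl group. N3 is joined to C8 by a single bond, bears one hydrogen, and has C6 as its other partner. C6 is an alkene carbon: beside N3 it bears a methyl group and a methylene end, to which it is joined by a double bond. C8 has, as its third nitrogen, an unsubstituted amino group.

Which bonds change? N1-C6 forms and C6-N3 breaks, with C6 bonded to N1 in place of N3. In the same step, C8-N3 rises to a double bond and N1-C8 drops to a single bond.

What is new in the product? N3 is now an imine nitrogen, doubly bonded to C8 and bearing only its hydrogen besides. N1 now has three carbon partners: its methyl group, C8 and the isopropenyl carbon C6.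

Measured from the minimum at the reactant end of the path, the two barriers share one level, B3LYP-D3(BJ)/def2-SVP in the gas phase, which also gave geometries and harmonic frequencies; in this class one molecule passes through the saddle point. Vibrations keep half a quantum each even at absolute zero: the zero-point energy; its change on the way to the saddle point goes into the barrier. A correction of -3.1 kcal/mol leads from this step's barrier of 58.0 kcal/mol in electronic energy to 54.9 kcal/mol with zero-point energy. -2.2 kcal/mol is the median correction over 76 of the class's steps, and -3.1 kcal/mol to -1.5 kcal/mol holds four in five of them; the step told here lies at the lower end of that range. With 2.2 kcal/mol taken off, the electronic barrier met the barrier with zero-point energy within 0.9 kcal/mol in at least four of five counted steps; the same serves for a further step of the class. 58.0 kcal/mol less 2.2 kcal/mol leaves 55.8 kcal/mol; computed: 54.9 kcal/mol; the gap, 0.9 kcal/mol, lies inside the margin.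

How often such an estimate holds was counted on some computed cases of the class; for further cases it may hold less often.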